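Problem. The reactant `CC(=O)/C(C)=C(/C)C(N)=O` splits into two molecules in the step `C[C:9](=O)/[C:8](C)=[C:3](/C)[C:2](N)=O>>C[C:9](=O)[C:2](N)=O.C[C:3]#[C:8]C`. How high is the barrier, and is the transition state nearer to the reactant side, nearer to the product side, or between them? Give the answer in the following convention. The RGD1 data set reports no path followed from this saddle point at a DFT level; it assigned the saddle point to this reaction with a trained classifier. The saddle point and the energies are the set's: electronic energies at B3LYP-D3/TZVP in the gas phase, each side as the set optimised it, each molecule on its own. Ours, at B3LYP-D3(BJ)/def2-SVP on the set's geometries, are the bond orders (Wiberg, IAO basis) and the IAO charges.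

Which bonds change? In the reactant the acetyl carbon C9 is attached to C8 and the amide carbon C2 is attached to C3, and C3 and C8 share the double bond. In the products C2 and C9 are bonded to each other in `C[C:9](=O)[C:2](N)=O`, and C3 and C8 belong to the alkyne `C[C:3]#[C:8]C`. C2-C9 forms, C2-C3 breaks and C9-C8 breaks. At the transition state the reacting atoms form a ring of four atoms.

What would one expect from the structures alone? The forecaster reasoned that two strong carbon-carbon bonds are given up for one weak bond between carbonyl carbons and a second pi bond. It reasoned that a four-membered cyclic arrangement of electrons is unfavourable, so the barrier should be very high. The forecaster pictured C9 as largely detached from C8 and bridging toward C2. The new bond was expected to be partly formed and C9-C8 strongly stretched.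

How high is the climb? The calculation finds a barrier above the reactant that comes to 86.2 kcal/mol. On this energy, the blind forecast of 108.0 kcal/mol for the barrier was 21.8 kcal/mol too high. The two products lie at a reaction energy that comes to 31.7 kcal/mol. For the back reaction this leaves a 54.5 kcal/mol reverse barrier above the separate products.

What does the four-membered ring look like? The optimised saddle point has lengths of 1.89 Å for C2-C9 and 2.26 Å for C2-C3 and 1.60 Å for C9-C8 at the transition state. The forecast of 1.90 Å for C2-C9 was 0.01 Å too long, which counts as a hit. For the acetyl side, the forecast of 2.25 Å for C9-C8 was 0.65 Å too long.

How far has each bond come? In bond order, C2-C9 has made 56% of its change in bond order, C2-C3 has made 79% of its change in bond order, and C9-C8 has made 24% of its change in bond order. At the transition state, C2-C3 is further along than C9-C8.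

Where does that place the transition state? On average the three forming and breaking bonds stand at 53% of their change in bond order at the transition state, and the saddle point is central.

The answer: a barrier of 86.2 kcal/mol above the reactant at B3LYP-D3/TZVP; a central transition state.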